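Student: When someone quotes "the barrier" of this step, which number do they mean?

Tutor: Look at the bonds in the step as drawn, `C1COC([C:9](C2OCCO2)=[O+:1][O-:8])O1>>C1COC([C:9]2(C3OCCO3)[O:8][O:1]2)O1`. C9-O8 forms, and C9-O1 drops to a single bond. O1 and O8 stay bonded to each other, and their formal charges are gone in the product. The two five-membered rings of the substituents stay as drawn, and the product gains a three-membered ring. The step drawn here, read from left to right, is a closure of a carbonyl oxide to a dioxirane.

So what stands between these two structures? How high is the saddle point, which kind of energy is that height counted in, and does the number move with the level of theory or the medium? Let us fix a convention. Barriers are counted from the reactant at its lowest located minimum; unless something else is named they are given in electronic energy, in the gas phase, at ωB97M-V/def2-TZVP//B3LYP-D3(BJ)/def2-SVP. For this step the calculation has a barrier in electronic energy above the reactant at its lowest located minimum at ωB97M-V/def2-TZVP//B3LYP-D3(BJ)/def2-SVP in the gas phase that comes to 16.6 kcal/mol.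

Now bring in the vibrations. Zero-point energy is the energy of vibration that a molecule retains even at absolute zero. With that term included, the step has a barrier in electronic energy with zero-point energy above the reactant at its lowest located minimum at ωB97M-V/def2-TZVP//B3LYP-D3(BJ)/def2-SVP in the gas phase that comes to 15.6 kcal/mol. On the enthalpy scale we find a barrier in enthalpy above the reactant at its lowest located minimum at ωB97M-V/def2-TZVP//B3LYP-D3(BJ)/def2-SVP in the gas phase that comes to 15.2 kcal/mol. Seen from the geometry's own level, going from electronic energy to enthalpy at B3LYP-D3(BJ)/def2-SVP in the gas phase lowers the barrier, counted from the reactant at its lowest located minimum, by 1.4 kcal/mol. For free energy the step has a barrier in free energy (harmonic, 1 atm) above the reactant at its lowest located minimum at ωB97M-V/def2-TZVP//B3LYP-D3(BJ)/def2-SVP in the gas phase that comes to 16.7 kcal/mol. A separate treatment of the low modes gives a barrier in free energy (low modes after Grimme, 1 atm) above the reactant at its lowest located minimum at ωB97M-V/def2-TZVP//B3LYP-D3(BJ)/def2-SVP in the gas phase that comes to 16.2 kcal/mol. For the other standard state, the harmonic treatment gives a barrier in free energy (harmonic, 1 M) above the reactant at its lowest located minimum at ωB97M-V/def2-TZVP//B3LYP-D3(BJ)/def2-SVP in the gas phase that comes to 16.7 kcal/mol. The low-mode treatment there gives a barrier in free energy (low modes after Grimme, 1 M) above the reactant at its lowest located minimum at ωB97M-V/def2-TZVP//B3LYP-D3(BJ)/def2-SVP in the gas phase that comes to 16.2 kcal/mol.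

Next, keep the geometries and change the level. The barrier in electronic energy above the reactant at its lowest located minimum in the gas phase, always with the saddle point and the minima on both sides as optimised at B3LYP-D3(BJ)/def2-SVP, comes to 18.6 kcal/mol at B3LYP-D3(BJ)/def2-SVP, 18.6 kcal/mol at B3LYP/6-31G(d), 19.7 kcal/mol at PBE0-D3(BJ)/def2-TZVP and 16.6 kcal/mol at ωB97M-V/def2-TZVP. Set against the geometry's own level, going from B3LYP-D3(BJ)/def2-SVP to B3LYP/6-31G(d)//B3LYP-D3(BJ)/def2-SVP, in electronic energy in the gas phase, moves the barrier, counted from the reactant at its lowest located minimum, by 0.0 kcal/mol, which counts as about the same. On the same footing, going from B3LYP-D3(BJ)/def2-SVP to PBE0-D3(BJ)/def2-TZVP//B3LYP-D3(BJ)/def2-SVP, in electronic energy in the gas phase, raises the barrier, counted from the reactant at its lowest located minimum, by 1.1 kcal/mol.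

Last comes the surrounding continuum, and going from the gas phase to a conductor-like polarizable continuum model of toluene at B3LYP-D3(BJ)/def2-SVP, in electronic energy, moves the barrier, counted from the reactant at its lowest located minimum, by 0.6 kcal/mol, which counts as about the same. Alongside that, going from the gas phase to the SMD (solvation model based on density) continuum model of toluene at B3LYP-D3(BJ)/def2-SVP, in electronic energy, moves the barrier, counted from the reactant at its lowest located minimum, by 0.5 kcal/mol, which counts as about the same. A second solvent comes next: going from the gas phase to a conductor-like polarizable continuum model of acetonitrile at B3LYP-D3(BJ)/def2-SVP, in electronic energy, raises the barrier, counted from the reactant at its lowest located minimum, by 1.1 kcal/mol. Alongside that, going from the gas phase to the SMD (solvation model based on density) continuum model of acetonitrile at B3LYP-D3(BJ)/def2-SVP, in electronic energy, moves the barrier, counted from the reactant at its lowest located minimum, by 1.0 kcal/mol, which counts as about the same.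

And where does the step lead? The path shows a -25.1 kcal/mol reaction energy in electronic energy between the minima at the two ends of the path at B3LYP-D3(BJ)/def2-SVP in the gas phase. It ends with a -29.9 kcal/mol reaction energy in electronic energy between the minima at the two ends of the path at ωB97M-V/def2-TZVP//B3LYP-D3(BJ)/def2-SVP in the gas phase.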